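Question: in the step `O[CH2:6]O.C[C:7](N)=[O:9]>>C[C:7](N)([OH:9])[CH:6](O)O`, how are C6-C7 and H6-O9 made and C6-H6 broken, and what barrier does the step carry?

What changes in this step is this: a carbon-carbon bond forms, a hydrogen-oxygen bond forms, a carbon-hydrogen bond breaks and a carbon-oxygen double bond becomes a single bond; the class of this step holds steps that start from two molecules, taken from a public data set and computed anew, that share one pattern of such changes with it. Membership goes by the changing bonds and by which of them share an atom, not by what else the molecules bear; the largest member has 10 non-hydrogen atoms.

One molecule, `O[CH2:6]O`, is methanediol. Its only carbon, C6, bears two hydroxyl groups and two hydrogens, and H6 is one of these hydrogens. The other molecule, `C[C:7](N)=[O:9]`, is acetamide. Its carbonyl carbon, C7, bears a methyl group and an amino group, and its double bond runs to O9. Both molecules are open chains with no formal charge. The step joins them into one molecule across the C7-O9 double bond. C6-H6 breaks and H6-O9 forms, C6-C7 forms between the diol carbon and the carbonyl carbon, and C7-O9 drops to a single bond. At the saddle point the reacting atoms C6, H6, O9 and C7 form a ring of four atoms. The product, `C[C:7](N)([OH:9])[CH:6](O)O`, is new in its carbon-carbon bond and in its hydroxyl group made of O9 and the former H6: C7 now bears the methyl group, the amino group, that hydroxyl group and C6, and C6 now bears C7, two hydroxyl groups and one hydrogen.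

The two barriers told here count from the separated molecules; in this class two molecules meet at the saddle point; all at B3LYP-D3(BJ)/def2-SVP, geometries and harmonic frequencies too, as ideal gases at 298.15 K and 1 atm each. To reach a free energy of activation the electronic barrier is corrected for zero-point energy, for thermal enthalpy and, through minus the temperature times its change, for entropy. For this step the calculation gives 73.1 kcal/mol in electronic energy and 83.1 kcal/mol in free energy: its correction is +10.0 kcal/mol. By itself the entropy term is +13.3 kcal/mol: two molecules that moved freely are one unit at the saddle point, and that motion is now vibration. Four in five of 86 counted steps of the class show a correction from +7.4 kcal/mol to +10.7 kcal/mol, median +9.3 kcal/mol; this step's correction lies inside that range. The rule to carry over: electronic barrier plus 9.3 kcal/mol gives the barrier in free energy, within 1.9 kcal/mol for at least four in five counted steps. Tried on this step: 73.1 kcal/mol and 9.3 kcal/mol add up to 82.4 kcal/mol; the calculation gives 83.1 kcal/mol: 0.7 kcal/mol off, inside the margin.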